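`COC(=O)O[CH2:8][C:7](=O)[CH:1]=[N+:5]=[N-:9]`

C8-C1 forms, C8-C7 breaks, C1-N5 breaks, and C7-C1 rises to a double bond: these are the changes at carbon in the conversion `COC(=O)O[CH2:8][C:7](=O)[CH:1]=[N+:5]=[N-:9]>>COC(=O)O[CH2:8][CH:1]=[C:7]=O.[N:5]#[N:9]`, in which N5-N9 also rises to a triple bond. The reactant is `COC(=O)OCC(=O)C=[N+]=[N-]`, labelled `COC(=O)O[CH2:8][C:7](=O)[CH:1]=[N+:5]=[N-:9]`. Its chain runs from a methyl carbonate through the methylene carbon C8 to the carbonyl carbon C7 and on to C1, the carbon of the diazo group. C1 carries one hydrogen and is joined to N5, which is joined to the terminal N9. As drawn, N5 has a formal positive charge and N9 a formal negative charge, and the molecule as a whole is neutral.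

The carbon that changes its partner is C8. It carries two hydrogens and the oxygen through which the carbonate group is attached, and none of the bonds within that group is on the list of those that change. C7 carries the ketone oxygen and is otherwise joined to C8 and C1. The drawn equation gives the two ends of this step and their connectivity; it is silent on the path between them.

The products are the ketene `COC(=O)OCC=C=O`, labelled `COC(=O)O[CH2:8][CH:1]=[C:7]=O`, and dinitrogen `[N:5]#[N:9]`. In the ketene, C7 keeps its oxygen and stands between that oxygen and C1, with a double bond on each side. C1 keeps its hydrogen and carries C8 in the place that N5 held in the reactant. C8 keeps its two hydrogens, and the carbonate group stays on C8, so that group has travelled with C8 from C7 to C1. N5 and N9 leave the chain as the second product, a neutral molecule.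

56 reactions that we have computed ourselves make up a card of this reaction's class: each, as drawn, a Wolff rearrangement, each with a path that joins its two ends; all of them start from a diazoketone in which a primary carbon shifts (Wolff). At ωB97M-V/def2-TZVP//B3LYP-D3(BJ)/def2-SVP in the gas phase, all energies are electronic; a barrier counts from the minimum at the reactant end of the path. Eight of ten barriers of the card lie between 33.0 kcal/mol and 36.1 kcal/mol; the median is 34.0 kcal/mol. Tried on its own members, each left out in turn, the median of the others misses the calculated barrier by 1.0 kcal/mol on the mean; 88% of these estimates lie within two kcal/mol. This reaction's own estimate, made without it, is 34.0 kcal/mol. Calculated, the barrier is 35.9 kcal/mol. Among the card's barriers this one lies inside the span that holds eight of ten. The estimate missed by 1.9 kcal/mol, too low; that is larger than the card's mean error of 1.0 kcal/mol. At the saddle point, C8-C1 measures 2.20 Å to 2.24 Å in eight of ten of the card's reactions, 2.22 Å by the card's estimate and 2.21 Å in the calculation; C8-C7 measures 1.59 Å to 1.64 Å in eight of ten of the card's reactions, 1.60 Å by the card's estimate and 1.63 Å in the calculation; C1-N5 measures 2.11 Å to 2.23 Å in eight of ten of the card's reactions, 2.19 Å by the card's estimate and 2.11 Å in the calculation. As judged by how far its bonds have changed, the saddle point is central.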